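`Fc1cccc([C:9]#[N+:7][O-:1])c1.C[C:2]#[C:6]Br>>C[c:2]1[c:9](-c2cccc(F)c2)[n:7][o:1][c:6]1Br`

`CC[C:9]#[N+:7][O-:1].C[C:2]#[C:6]Br>>CC[c:9]1[n:7][o:1][c:6](Br)[c:2]1C`

The two reactions shown share their class: either one, taken from left to right as drawn, is a 1,3-dipolar cycloaddition of a nitrile oxide to an alkyne.

The 3-fluorophenyl member and the ethyl member share one alkyne on the left-hand side, with its triple bond between C2 and C6, a methyl group on C2 and a bromine atom on C6. Beside it in each case stands a nitrile oxide, with the chain C9, N7, O1, a positive formal charge on N7 and a negative one on O1. The right-hand side of each reaction is a single molecule, a neutral five-membered ring of O1, N7, C9, C2 and C6. That ring holds two bonds absent from the left-hand side: C9-C2 and O1-C6. No pair of atoms loses its bond entirely. C9-N7 and C2-C6, triple bonds on the left-hand side, are double bonds of the ring on the right-hand side, and the formal charges on N7 and O1 are gone. The one group that is changed stands on C9. It is a 3-fluorophenyl group in the 3-fluorophenyl member and an ethyl group in the ethyl member, and on both sides it is bonded directly to C9, an atom whose bonds change. In the 3-fluorophenyl group the fluorine atom stands two ring bonds away from the carbon attached to C9.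

For both members the reaction energy is taken between the separate, relaxed molecules of the two sides, right-hand side less left-hand side; the four reaction energies are computed at B3LYP-D3(BJ)/def2-SVP for the gas phase; structures are not part of the comparison: reactants and products are those of B3LYP-D3(BJ)/def2-SVP, and so are the harmonic frequencies; lower means further towards the negative; at 1.0 kcal/mol or less apart, two reaction energies are too close to call; in the free energies the temperature is 298.15 K and each molecule is an ideal gas at 1 atm; where two molecules become one, the free motion of two is traded for vibration in one, and the entropy so lost puts the reaction energy in free energy above the electronic one.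

Taken in electronic energy, the reaction energy is -80.5 kcal/mol in the 3-fluorophenyl member's case and -81.5 kcal/mol in the ethyl member's; the two differ by 1.0 kcal/mol: too close to call.

For the reaction energy in free energy the calculation returns -63.1 kcal/mol for the 3-fluorophenyl member and -64.7 kcal/mol for the ethyl member, so that the ethyl member lies 1.6 kcal/mol lower.

Run the ethyl member's reaction forwards and the 3-fluorophenyl member's backwards, on paper: the energy of that exchange is the ethyl member's reaction energy less the 3-fluorophenyl member's.

The shifts from electronic energy to free energy are +17.4 kcal/mol (the 3-fluorophenyl member) and +16.8 kcal/mol (the ethyl member); the difference reads -1.0 kcal/mol in electronic energy and -1.6 kcal/mol in free energy and so changes by 0.6 kcal/mol.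

Within the class (245 counted pairs from 172 reactions), signs aside, the median is 17.8 kcal/mol for a reaction energy's shift and 0.7 kcal/mol for a difference's change, and 1.3 kcal/mol bounds the change in eight pairs out of ten; for the 156 pairs that can be ranked in electronic energy, the ranking in free energy is the same in 143, reversed in none and too close to call in 13; the pairs counted for the class include this pair.

If a further pair from the class is to be judged, no correction is applied: the difference in electronic energy is taken over in free energy, and eight times out of ten that misses by 1.3 kcal/mol or less; the ranking is kept in 143 of 156 ranked pairs; a difference changes by 0.7 kcal/mol in the median, a reaction energy on its own shifts by 17.8 kcal/mol: at least twice as much; whether the harmonic treatment is right in itself, these counts do not say.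

Held against that rule, this pair's difference changes by 0.6 kcal/mol, within the rule's 1.3 kcal/mol; no ranking can be given in electronic energy; in free energy the ethyl member is the lower.

How often such an estimate holds was counted on some computed cases of the class; for further cases it may hold less often.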